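`[CH2:3]=[S+:7][O-:2].CCOC(=O)C[C:5]#[CH:9]`

I start with the ring of five reacting atoms: C3, S7, O2, C9 and C5. Three of them, C3, S7 and O2, belong to one partner as a chain. The other two, C5 and C9, are the ends of a triple bond in the second partner. I write the step down as drawn: `[CH2:3]=[S+:7][O-:2].CCOC(=O)C[C:5]#[CH:9]>>CCOC(=O)C[C:5]1=[CH:9][O:2][S:7][CH2:3]1`. The step drawn here, read from left to right, is a 1,3-dipolar cycloaddition of a sulfine (a thiocarbonyl oxide) to an alkyne.

I read the left side now. In `[CH2:3]=[S+:7][O-:2]`, C3 is a methylene end, doubly bonded to S7. S7 bears the formal plus charge. O2 bears the formal minus charge and is singly bonded to S7. In `[CH:9]#[C:5]CC(=O)OCC`, C9 carries one hydrogen. C5 carries a methylene group, and that methylene leads on to the ethyl ester group.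

Now the right side. I count two new bonds: C3-C5 forms and O2-C9 forms. C3-S7 drops to a single bond. C5-C9 is drawn triple in the alkyne and double in the product. S7-O2 is drawn single on both sides. The formal charges are gone. The product `CCOC(=O)C[C:5]1=[CH:9][O:2][S:7][CH2:3]1` is a neutral five-membered ring holding one sulfur and one oxygen, and the side chain with the ester group stays on C5.

I follow the path from the reactant end, and I fix my terms at the outset. Unless the sentence names something else, read every energy as electronic energy at B3LYP-D3(BJ)/def2-SVP in the gas phase and every barrier as measured from the complex of the two partners. The charges are IAO charges and the bond orders are of Wiberg's kind, in the IAO basis.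

My eyes go to C3 and C5, and to O2 and C9. Where does the transition state lie? The transition state is reached at 37% of the stretch of the path in which the bonds change. I stay at that spot and read the two forming bonds, C3-C5 and O2-C9. The point at 37% of the stretch of the path in which the bonds change has an electronic energy at B3LYP-D3(BJ)/def2-SVP in the gas phase of 19.2 kcal/mol above the complex of the two partners, with 2.19 Å for C3-C5 (bond order 0.36), 2.18 Å for O2-C9 (0.30).

How high is the barrier? It comes out as a 19.2 kcal/mol barrier at B3LYP-D3(BJ)/def2-SVP in the gas phase, in electronic energy, above the complex of the two partners. Beside it stands a 27.2 kcal/mol barrier at ωB97M-V/def2-TZVP//B3LYP-D3(BJ)/def2-SVP in the gas phase, in electronic energy, above the complex of the two partners.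

Is this transition state early or late? Early or late is judged here by the bond orders: on average the two forming bonds have come 32% of their way at the transition state (early under 40%, late over 60%), which makes it early; the place on the way, in per cent of the stretch, is a second measure. The path has a single stage.

I move on along the path and keep my eye on C3 and C5, and on O2 and C9. The point at 74% of the stretch of the path in which the bonds change has an electronic energy at B3LYP-D3(BJ)/def2-SVP in the gas phase of 11.9 kcal/mol below the complex of the two partners, with 1.72 Å for C3-C5 (bond order 0.88), 1.80 Å for O2-C9 (0.80). At 74% of that stretch the path is not yet at its end: the energy there lies 46.8 kcal/mol above the minimum at the product end of the path. The calculation gives a reaction energy of -58.7 kcal/mol at B3LYP-D3(BJ)/def2-SVP in the gas phase, in electronic energy, between the minima at the two ends of the path. A basis as small as def2-SVP describes oxidised sulfur poorly. With the geometries unchanged, a better level, ωB97M-V/def2-TZVP, gives this step a reaction energy of -47.8 kcal/mol.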